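Seeing `Clc1cc(Cl)ccc1-c1c(nc([c:6](n1)[Cl:3])NC(CC)CC)CC.C[NH:4]C>>c1cc(cc(c1-c1n[c:6](c(NC(CC)CC)nc1CC)[NH+:4](C)C)Cl)Cl.[Cl-:3]`, the forecaster thought that C6 should be activated by the ring nitrogens. The drawing shows an attack of a neutral amine on a chlorine-bearing heteroaryl carbon. In the drawing, C6-N4 forms and C6-Cl3 breaks. What has to be known, then? Three things: how high the barrier stands, how long C6-N4 is at the saddle point, and how long C6-Cl3 is there.

The forecaster mistakenly reasoned that the adjacent ring nitrogen and the one across the ring could both take up negative charge, though the second is meta to C6 and only the first can do so by resonance. It thought the neighbouring alkylamino group would work against this because it would push electron density into the ring. The main cost was expected to be charge separation. A neutral amine and a neutral ring would have to develop positive charge on N4 and negative charge on the ring and chlorine. The forecaster concluded that a stable addition intermediate would be unlikely. It pictured a transition state with the new bond largely made and the carbon-chlorine bond stretched. The hydrogen on N4 should lean toward Cl3 and so steady the departing chloride. The forecaster judged that this contact would hold the barrier down, while the deactivating amino group would push it up.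

Those are reasons, and each still needs a number. Where do the numbers come from? The source of both energies and geometries is a neural network potential named OrbMol v2. Counting starts at the partners' complex, with gas-phase electronic energy, unless noted.

How high is the climb? The calculation arrives at a barrier that comes to 27.0 kcal/mol. The blind guess of 33.0 kcal/mol for the barrier ended up 6.0 kcal/mol too high. And what is the energy balance of the step? It comes out as a -15.4 kcal/mol reaction energy between the two end minima, where the products lie together as an ion pair. The path began from a single initial conformer.

Now the geometry of the saddle point, where a sceptic wants each bond examined on its own. GFN2-xTB provided the Wiberg bond orders and the charges. What do the two bonds look like in that measure? The optimised structure shows a C6-N4 bond order of 0.50 in the transition structure beside a C6-Cl3 bond order of 0.70.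

How long is the new bond at that point? The saddle point shows C6-N4 at 1.79 Å at the transition state. The guess of 1.70 Å for C6-N4 was 0.09 Å too short. For comparison, the product has C6-N4 at 1.46 Å at the path's product end.

What, finally, of the bond to chlorine? The reactant has C6-Cl3 measuring 1.74 Å at the path's reactant end. In the saddle point the computed structure has C6-Cl3 measuring 1.96 Å at the saddle point. The forecast of 2.25 Å for C6-Cl3 lay 0.29 Å too long. The potential was trained to match ωB97M-V/def2-TZVPD. To agree with DFT on similar steps, the energy of the saddle point was lowered by three tenths of a kcal/mol.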